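What could be seen before any number existed? Two drawn molecules, a list of the bonds that change, and the method to be used; the geometry of the saddle point and every energy stayed hidden. To name the players, partner A is `[O-:3][N+:7]#[C:6]Br`, which bears O3, C6 and N7, and partner B is `O=C1[CH:2]=[C:9](Cl)CCC1`, which bears C2 and C9. From the drawing alone, C6-C9 forms and O3-C2 forms, and the five atoms O3, N7, C6, C9 and C2 end up as a new ring fused to the carbocycle of partner B. C6 carries the bromine. C9 carries the chlorine and has no hydrogen in the product.

What did the forecaster make of this? The forecaster reasoned that both new bonds would be made in a single event. It thought that the carbon end of the dipole would seek the enone carbon remote from the carbonyl group, and that the oxygen end would go to the neighbouring carbon. The forecaster argued that the carbonyl conjugation should help the carbon-carbon contact along, while the chlorine-bearing centre should stretch that same contact. The forecaster concluded that the new carbon-carbon distance would be somewhat the shorter of the two, and that both would still be long. For the barrier, the forecaster assumed that the two halogens should polarise the partners and keep the climb in check. It reasoned that leaving the complex and building the chlorinated centre would each add something to that climb. The forecaster judged that the release of energy should be large, and that the saddle point would therefore come early.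

What has to be known to test this? The geometry comes before anything else. At the optimised saddle point the reacting atoms form a ring of five, with a C6-C9 distance of 2.18 Å at the transition state. On that bond, the forecast of 2.26 Å for C6-C9 came out 0.08 Å too long, which counts as a hit. The oxygen end shows an O3-C2 distance of 2.30 Å. The forecast of 2.32 Å for O3-C2 came out 0.02 Å too long, which counts as a hit.

A distance says nothing yet about how much bonding it carries, and that needs a definition: the bond orders are of Wiberg's kind, in the IAO basis and the charges are IAO charges, at B3LYP-D3(BJ)/def2-SVP. By that measure C6-C9 stands at 33% of its change in bond order at the transition state, and O3-C2 stands at 24% of its change in bond order. Across the pair, on average the two forming bonds stand at 29% of their change in bond order. Where on the path does that place the saddle point? The blind forecast that the transition state would be early holds: the saddle point is early.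

How high is it? An energy needs its convention stated: what follows is electronic energy at ωB97M-V/def2-TZVP on geometries from B3LYP-D3(BJ)/def2-SVP in the gas phase wherever nothing else is named, with each barrier counted from the complex of the two partners. The end point of the path lies at a -41.5 kcal/mol reaction energy in electronic energy between the minima at the two ends of the path at ωB97M-V/def2-TZVP//B3LYP-D3(BJ)/def2-SVP in the gas phase. The calculation finds a 22.5 kcal/mol barrier in electronic energy above the complex of the two partners at ωB97M-V/def2-TZVP//B3LYP-D3(BJ)/def2-SVP in the gas phase. For the height, the blind forecast of 14.0 kcal/mol for the barrier in electronic energy above the complex of the two partners at ωB97M-V/def2-TZVP//B3LYP-D3(BJ)/def2-SVP in the gas phase came out 8.5 kcal/mol too low.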